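Take the reaction as drawn, and look at which groups sit on the reacting atoms: `O=[N+]([O-])c1cccc([C@H:10]2[CH:7]=[CH:5][CH2:4][CH:11]=[CH:6]2)c1>>O=[N+]([O-])c1cccc(-[c:10]2[cH:7][cH:5][cH:4][cH:11][cH:6]2)c1.[H][H]`. As drawn, from left to right, this step is a loss of dihydrogen from a cyclohexa-1,4-diene to an arene.

What sits at C10? You find one hydrogen, H10, and an aryl group: a benzene ring carrying a nitro group meta to the bond that joins this ring to C10. And at C4? This is a methylene carbon, with H4 and a second hydrogen. C10 and C4 are the two saturated carbons of the six-membered ring, and they stand opposite each other in it.

What do you find on the right-hand side? There are two molecules. One is a nitrobiphenyl, in which the nitro-bearing ring is joined by a single bond to a benzene ring that contains C10 and C4. The other is dihydrogen, made of the atoms H10 and H4.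

Which bonds are gone? H10-C10 breaks, and C4-H4 breaks, one bond at each saturated carbon. Which bond is new? H10-H4 forms, between two hydrogens that have no bond to each other on the left-hand side. On the right-hand side, C10 carries no hydrogen at all.

And the ring itself? C10-C7, C10-C6, C5-C4 and C4-C11 gain double-bond character, while C7-C5 and C11-C6, drawn double on the left-hand side, become ring bonds of the arene.

Everything here is at B3LYP-D3(BJ)/def2-SVP in the gas phase, the geometries and harmonic frequencies too; the class is one in which one molecule becomes two; the two reaction energies told here are taken between the separate, relaxed molecules of the two sides, as the product side's energy less the reactant side's; 298.15 K, every species an ideal gas at 1 atm. The correction of this step is -13.4 kcal/mol: its reaction energy is -4.9 kcal/mol in electronic energy and -18.3 kcal/mol in free energy. By itself the entropy term is -7.7 kcal/mol: each of the two products has translation and rotation of its own, where the one reactant had a single share; the remaining -5.7 kcal/mol of the correction comes from zero-point energy and thermal enthalpy. For the 8,144 computed steps of whatever class in which one molecule becomes two, the largest with 24 non-hydrogen atoms, the correction has a median of -15.1 kcal/mol, and four in five lie between -17.1 kcal/mol and -13.3 kcal/mol; where no class is known, take 15.1 kcal/mol off the electronic reaction energy and keep a margin of 2.0 kcal/mol. That margin comes from the steps counted, most of which lose a small molecule, and does not hold for every class: many steps that split a molecule take off about 18 kcal/mol. -13.8 kcal/mol is the median correction of 117 counted steps of this one class; four in five of them lie from -15.3 kcal/mol to -13.3 kcal/mol; this step lies inside that range. On a further step of the class the estimate of the reaction energy in free energy is its electronic reaction energy less 13.8 kcal/mol, give or take 1.5 kcal/mol, that range's farthest reach from its median; the two margins come from how far the corrections scatter; the error of the level itself is in neither. On this step the coarser rule gives -20.0 kcal/mol against -18.3 kcal/mol computed: 1.7 kcal/mol apart, inside the coarser rule's margin of 2.0 kcal/mol. The class's rule on this step: -4.9 kcal/mol less 13.8 kcal/mol gives -18.7 kcal/mol, 0.4 kcal/mol from the computed -18.3 kcal/mol, inside the class's margin of 1.5 kcal/mol; on this step the class's rule is the closer of the two.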